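Two new bonds have to be made in `FC(F)[C:5]#[N+:7][S-:2].CO[C@H](C)[CH:4]=[O:8]>>CO[C@H](C)[C@@H:4]1[S:2][N:7]=[C:5](C(F)F)[O:8]1`: C5-O8 and S2-C4. Nothing comes apart here: the two molecules join into one, and what gives way is bond order. C5-N7 drops from the triple bond drawn in the starting material to a double bond, and O8-C4 drops to a single bond.

Take the two molecules in turn. The nitrile sulfide is a chain of C5, N7 and S2, with a formal plus charge on N7 and a formal minus charge on S2. C5 carries a difluoromethyl group, the one substituent on this molecule, and S2 stands at the open end of the chain with nothing else attached. The aldehyde has its reacting atoms at one end: C4 is the carbonyl carbon, doubly bonded to O8 and holding one hydrogen. The carbon next to C4 is a stereocentre, and it bears a methoxy group, a methyl group and a hydrogen.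

As drawn, from left to right, this step is a 1,3-dipolar cycloaddition of a nitrile sulfide to a carbonyl group.

Now follow the atoms. O8 of the carbonyl group joins C5, the carbon that holds the difluoromethyl group, and C4 joins S2, the end of the chain that bore the minus charge. The pairing as drawn is carbonyl oxygen to nitrile carbon and carbonyl carbon to sulfur.

The product is a five-membered ring with one oxygen, one sulfur, one nitrogen and two carbons. Walking round it from C4, one meets S2, N7, C5, O8 and then C4 again. The ring keeps C5-N7 as its one double bond, and the formal charges are gone: the product is drawn neutral. C5 still holds the difluoromethyl group, and it stands in the ring between N7 and O8. C4 now bears S2, O8, its hydrogen and the side chain, which is the carbon with the methoxy and methyl groups. C4 is drawn as a new stereocentre, right beside the old one, which is carried over as drawn.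

How far a bond has come means the share that it has made of its change in Wiberg bond order between the path's two ends; energies are electronic, at B3LYP-D3(BJ)/def2-SVP, in the gas phase, counted from the complex of the two partners. This step's barrier is 11.0 kcal/mol and its reaction energy -28.3 kcal/mol. At the saddle point C5-O8 measures 2.00 Å (bond order 0.28) and S2-C4 measures 2.55 Å (bond order 0.35). At the saddle point the two forming bonds have come 32% of their way on the mean; its class, 56 steps computed alike, has a median of 32%, with eight of ten from 29% to 34%: this step lies inside that span. Up to a reaction energy of -23.5 kcal/mol, their median, these steps make up the more downhill half, with saddle points at a median of 31%; the other half at 32%: within a point of each other: in this class the two halves do not part; this step is of the more downhill half. Beside two other classes computed alike, from the most downhill on, each with its median reaction energy and the median of how far the bonds have come at its saddle points: a gas-phase insertion of a singlet carbene into the O-H bond of a single alcohol molecule, 84 steps: -62.1 kcal/mol, 50%; this step's class, 56 steps: -23.5 kcal/mol, 32%; a [1,7]-sigmatropic hydrogen shift, 344 steps: -0.8 kcal/mol, 50%. In this step's class the bonds have come within 3 points of the class's median in eight of ten or more of the steps: so much to allow for on a next step of the class. For steps of this kind the more reliable ωB97M-V/def2-TZVP puts the reaction energy about 13 kcal/mol lower than B3LYP-D3(BJ)/def2-SVP does, which would make it about -41 kcal/mol for this step. At ωB97M-V/def2-TZVP the median reaction energy for this step's class would be about -36 kcal/mol in place of -23.5 kcal/mol.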